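In `C/[N+:3]([CH2-:6])=[CH:4]\C#N.C/[CH:2]=[N:7]/C>>C[N:3]1[CH2:6][N:7](C)[C@H:2](C)[C@@H:4]1C#N`, the new bonds are C4-C2 and C6-N7, and C2-N7 and N3-C4 each drop to a single bond. No atom leaves either molecule. As drawn, from left to right, this step is a 1,3-dipolar cycloaddition of an azomethine ylide to an imine. Partner A is `[CH2-:6]/[N+:3](C)=[CH:4]/C#N`, which bears N3, C4 and C6, and partner B is `C/[CH:2]=[N:7]/C`, which bears C2 and N7. The product `C[C@@H]1[C@H](C#N)N(C)CN1C` is a five-membered ring.

The substituents can be read directly from the drawing. C4 carries the cyano group and is joined to N3 by a double bond, while C6 is a methylene end with the formal negative charge, next to the positively charged N3. On partner B, C2 bears a methyl group, and so does N7. C6-N3 is drawn as a single bond on both sides. This leaves several questions open. How long are the two new contacts at the transition state? Does one bond run ahead of the other? Which partner gives electrons? How high is the barrier, and where does the step end?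

The optimised transition state, with a single imaginary frequency of 359i cm-1, has 2.26 Å for C4-C2 and 2.19 Å for C6-N7 at the transition state. To follow the bonding, note that bond orders are Wiberg bond orders in the IAO basis and charges are IAO charges, at B3LYP-D3(BJ)/def2-SVP. The bond order of C4-C2 at the transition state, 0.34, and that of C6-N7, 0.33, are about the same. In the same structure, the two forming bonds have made 35% of their change in bond order on average at the transition state, and C4-C2 and C6-N7 are about equally far along at the transition state. Across the whole path, along the path C4-C2 and C6-N7 change together. The computed order of C2-N7 and C6-N3 goes down along the path. The transition state has a bond order of 1.55 for C2-N7 at the transition state and a bond order of 1.41 for C6-N3. Where does this point lie between the two ends? This is an early transition state, and the path runs in one stage.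

Which partner gives electrons? For the frontier orbitals, the gap from the HOMO of partner A to the LUMO of partner B at B3LYP-D3(BJ)/def2-SVP, 5.4 eV, and the gap from the HOMO of partner B to the LUMO of partner A at B3LYP-D3(BJ)/def2-SVP, 5.3 eV, are about the same. The charges can be read at the two ends of the new bond C6-N7. At C6, on partner A, the calculation places a charge of -0.29 e on C6 at the reactant end of the path against a charge of -0.14 e on C6 at the transition state. At N7, on partner B, the corresponding pair is a charge of -0.28 e on N7 at the reactant end of the path and a charge of -0.32 e on N7 at the transition state.

Now the energies. Here, what follows is free energy (harmonic, 1 M) at ωB97M-V/def2-TZVP on geometries from B3LYP-D3(BJ)/def2-SVP in the gas phase, with each barrier counted from the separated molecules, wherever nothing else is named. The climb to the transition state comes out as an 18.2 kcal/mol barrier at ωB97M-V/def2-TZVP//B3LYP-D3(BJ)/def2-SVP in the gas phase, in free energy (harmonic, 1 M), above the separated molecules. What does it cost to bend each partner into shape? The electronic distortion energy of partner B at B3LYP-D3(BJ)/def2-SVP in the gas phase, 8.6 kcal/mol, is smaller than that of partner A, 12.6 kcal/mol. The balance with the attraction between the partners is direct: the 12.6 kcal/mol of electronic energy to distort partner A, the 8.6 kcal/mol of electronic energy to distort partner B and the electronic interaction energy of -18.7 kcal/mol between them add up to the barrier of 2.5 kcal/mol in electronic energy above the separated molecules at B3LYP-D3(BJ)/def2-SVP in the gas phase. Where does the step end? The ring product lies at a reaction energy of -34.5 kcal/mol at ωB97M-V/def2-TZVP//B3LYP-D3(BJ)/def2-SVP in the gas phase, in free energy (harmonic, 1 M), between the separate, relaxed molecules of the two sides.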